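`CC(=O)N[c:3]1o[cH:2][cH:4][cH:1]1.NC(=O)[CH:5]=[CH2:6]`

Two new bonds have to be made: C3-C6 forms and C2-C5 forms. They join the furan `CC(=O)N[c:3]1o[cH:2][cH:4][cH:1]1` to the alkene `NC(=O)[CH:5]=[CH2:6]`. No bond of either molecule is broken outright. Within the furan, C3-C1 drops to a single bond and C4-C2 drops to a single bond, while C1-C4 rises to a double bond. In the alkene, C6-C5 drops to a single bond. C3 is the ring carbon that bears the acetamido nitrogen, and C2 is the other carbon next to the ring oxygen. C5 carries the primary amide group, and C6 is the methylene end. The amide-bearing carbon therefore binds to the unsubstituted position beside oxygen, and the methylene end binds to the carbon with the acetamido group. The product `CC(=O)N[C@@:3]12[CH:1]=[CH:4][C@@H:2](O1)[C@@H:5](C(N)=O)[CH2:6]2` keeps the oxygen as a bridge between C3 and C2. At the saddle point the reacting atoms form a ring of six atoms, and its shape is exo, with the carbonyl group of the primary amide s-cis to the C6-C5 double bond.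

The saddle point and the minima on both sides were optimised at B3LYP-D3(BJ)/def2-SVP in the gas phase; every other level enters as a single point on those geometries. How high is the barrier, and how does its value depend on the level named beside it? On the convention, what follows is electronic energy at B3LYP-D3(BJ)/def2-SVP in the gas phase wherever nothing else is named, with each barrier counted from the separated molecules.

The shifts are taken before the barriers. The other basis set with the geometry's own functional comes at the start: set against B3LYP-D3(BJ)/def2-SVP, B3LYP-D3(BJ)/6-31G(d)//B3LYP-D3(BJ)/def2-SVP moves the barrier, counted from the separated molecules, by 0.3 kcal/mol, which counts as about the same, both in electronic energy in the gas phase. Next in the series, set against B3LYP-D3(BJ)/def2-SVP, PBE0-D3(BJ)/def2-SVP//B3LYP-D3(BJ)/def2-SVP lowers the barrier, counted from the separated molecules, by 3.9 kcal/mol, both in electronic energy in the gas phase. For the range-separated level, set against B3LYP-D3(BJ)/def2-SVP, ωB97X-D/def2-SVP//B3LYP-D3(BJ)/def2-SVP raises the barrier, counted from the separated molecules, by 1.5 kcal/mol, both in electronic energy in the gas phase. For the remaining level, set against B3LYP-D3(BJ)/def2-SVP, M06-2X/def2-TZVP//B3LYP-D3(BJ)/def2-SVP raises the barrier, counted from the separated molecules, by 4.3 kcal/mol, both in electronic energy in the gas phase.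

The barriers themselves are taken in the same order of levels. The optimisation level yields a barrier in electronic energy above the separated molecules at B3LYP-D3(BJ)/def2-SVP in the gas phase that comes to 15.9 kcal/mol. The single point with the other basis set has a barrier in electronic energy above the separated molecules at B3LYP-D3(BJ)/6-31G(d)//B3LYP-D3(BJ)/def2-SVP in the gas phase that comes to 15.6 kcal/mol. Then comes a barrier in electronic energy above the separated molecules at PBE0-D3(BJ)/def2-SVP//B3LYP-D3(BJ)/def2-SVP in the gas phase that comes to 12.0 kcal/mol. The fourth level of the series shows a barrier in electronic energy above the separated molecules at ωB97X-D/def2-SVP//B3LYP-D3(BJ)/def2-SVP in the gas phase that comes to 17.4 kcal/mol. The series of barriers closes with a barrier in electronic energy above the separated molecules at M06-2X/def2-TZVP//B3LYP-D3(BJ)/def2-SVP in the gas phase that comes to 20.2 kcal/mol.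

What does each level find for the energy of the whole step? The computed value at the geometry's own level is a reaction energy in electronic energy between the separate, relaxed molecules of the two sides at B3LYP-D3(BJ)/def2-SVP in the gas phase that comes to -14.9 kcal/mol. With the other basis set the calculation finds a reaction energy in electronic energy between the separate, relaxed molecules of the two sides at B3LYP-D3(BJ)/6-31G(d)//B3LYP-D3(BJ)/def2-SVP in the gas phase that comes to -16.9 kcal/mol. The third entry is a reaction energy in electronic energy between the separate, relaxed molecules of the two sides at PBE0-D3(BJ)/def2-SVP//B3LYP-D3(BJ)/def2-SVP in the gas phase that comes to -23.9 kcal/mol. The fourth is a reaction energy in electronic energy between the separate, relaxed molecules of the two sides at ωB97X-D/def2-SVP//B3LYP-D3(BJ)/def2-SVP in the gas phase that comes to -21.2 kcal/mol. The fifth is a reaction energy in electronic energy between the separate, relaxed molecules of the two sides at M06-2X/def2-TZVP//B3LYP-D3(BJ)/def2-SVP in the gas phase that comes to -15.3 kcal/mol.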